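The forecaster had the drawn structures in front of it and no number from the calculation. What it could see was this: `[Cl:7][C:6][Cl:8].CC(C)(CC#N)[C:1]#[CH:2]>>CC(C)(CC#N)[C:1]1=[CH:2][C@@:6]1([Cl:7])[Cl:8]`. The step drawn here, read from left to right, is an addition of a singlet carbene to an alkyne (a cyclopropene forms). Partner A is `[Cl:7][C:6][Cl:8]`, which bears C6, Cl7 and Cl8, and partner B is `[CH:2]#[C:1]C(C)(C)CC#N`, which bears C1 and C2. The product is drawn with a three-membered ring and two chlorines on one ring carbon. On the alkyne, C1 carries a quaternary carbon with two methyl groups and a cyanomethyl arm, and C2 carries just a hydrogen. Two bonds form in the drawing, C6-C2 and C6-C1.

The forecaster reasoned that the carbene would reach for the triple bond as a strong electrophile. It thought that the alkyne would be a weak nucleophile, and that bending it into a three-membered ring would cost stabilization. It expected the step to stay easy because the carbene should be highly reactive and the product strongly favoured. The forecaster argued that bringing two molecules together would cost entropy, and that this would inflate the free-energy barrier. It settled on a value for that barrier from these arguments. The forecaster reasoned that the open end at C2 would draw the carbene closer, and that the bond to C1 would trail behind. It expected the quaternary group on C1 to hold the carbene back. The forecaster concluded that a reactive carbene and a strongly exergonic step should give an early transition state, with both new bonds still long.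

Now to the calculation, which locates a transition state with a single imaginary frequency of 228i cm-1. Along the path the bonds change in one stage. What follows is free energy (harmonic, 1 M) at ωB97M-V/def2-TZVP on geometries from B3LYP-D3(BJ)/def2-SVP in the gas phase wherever nothing else is named, with each barrier counted from the separated molecules. The climb comes out as a barrier of 12.5 kcal/mol in free energy (harmonic, 1 M) above the separated molecules at ωB97M-V/def2-TZVP//B3LYP-D3(BJ)/def2-SVP in the gas phase. The blind forecast of 13.0 kcal/mol for the barrier in free energy (harmonic, 1 M) above the separated molecules at ωB97M-V/def2-TZVP//B3LYP-D3(BJ)/def2-SVP in the gas phase lies 0.5 kcal/mol over the calculated value and counts as a hit. For the whole step, the ledger closes with a reaction energy in free energy (harmonic, 1 M) between the separate, relaxed molecules of the two sides at ωB97M-V/def2-TZVP//B3LYP-D3(BJ)/def2-SVP in the gas phase that comes to -54.1 kcal/mol.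

What does it take to bring the partners to that point? The electronic distortion energy of partner B at B3LYP-D3(BJ)/def2-SVP in the gas phase, 3.9 kcal/mol, is larger than that of partner A, 0.3 kcal/mol. Against that distortion stands an electronic interaction energy of -7.0 kcal/mol between the two distorted partners at the transition state at B3LYP-D3(BJ)/def2-SVP in the gas phase. The frontier orbitals of the free partners are worth a look too. Partner A has the HOMO of partner A at -7.1 eV at B3LYP-D3(BJ)/def2-SVP and the LUMO of partner A at -3.4 eV at B3LYP-D3(BJ)/def2-SVP. Partner B has the HOMO of partner B at -7.7 eV at B3LYP-D3(BJ)/def2-SVP and the LUMO of partner B at 0.5 eV at B3LYP-D3(BJ)/def2-SVP. Pairing the filled orbital of one with the empty orbital of the other, the gap from the HOMO of partner B to the LUMO of partner A at B3LYP-D3(BJ)/def2-SVP, 4.3 eV, is smaller than the gap from the HOMO of partner A to the LUMO of partner B at B3LYP-D3(BJ)/def2-SVP, 7.6 eV.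

Next comes the geometry of the saddle point, the part a chemist would want to draw. The carbene carbon stands with C6-C2 measuring 2.59 Å at the transition state. The forecast of 2.20 Å for C6-C2 is 0.39 Å shorter than the calculated value. At the substituted end of the alkyne, the structure has C6-C1 measuring 2.18 Å. On this second distance, the forecast of 2.60 Å for C6-C1 is 0.42 Å longer than the calculated value. The finished ring has C6-C2 measuring 1.46 Å at the product end of the path and C6-C1 measuring 1.46 Å.

Lengths tell one part of the story, and electrons tell another. The charges are IAO charges and the bond orders are of Wiberg's kind, in the IAO basis, at B3LYP-D3(BJ)/def2-SVP. Partner B has given up 0.14 e of charge at the transition state, and partner A has taken up 0.14 e of charge at the transition state. The path carries a charge of -0.23 e on C2 at the reactant end of the path over to a charge of -0.18 e on C2 at the transition state. The other alkyne carbon pairs a charge of -0.02 e on C1 at the reactant end of the path with a charge of 0.03 e on C1 at the transition state. The two forming bonds show a C6-C2 bond order of 0.26 and a C6-C1 bond order of 0.27. The link between the alkyne carbons stands with a C2-C1 bond order of 2.59. The carbene's bonds to chlorine have a Cl7-C6 bond order of 1.21 and a C6-Cl8 bond order of 1.19. The motion across the saddle point can be read as well: C6-C2 makes up 24% of the stretching of the two forming bonds in the imaginary mode, and C6-C1 makes up 76% of the stretching of the two forming bonds in the imaginary mode. Progress comes next: the two forming bonds have made 24% of their change in bond order on average at the transition state, and at the transition state, C6-C1 and C6-C2 are about equally far along. As for the look of this transition state, the blind forecast that the transition state would be early holds: the saddle point is early.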